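`C[C:5]#[N+:2][CH-:9][C:8](Oc1ccccc1)=[CH2:7]>>C[C:5]1=[N:2][CH:9]=[C:8](Oc2ccccc2)[CH2:7]1`

`C[C:5]#[N+:2][CH-:9][C:8](Cc1ccccc1)=[CH2:7]>>C[C:5]1=[N:2][CH:9]=[C:8](Cc2ccccc2)[CH2:7]1`

The two reactions shown share their class: either one, taken from left to right as drawn, is a 1,5-electrocyclisation of a C-vinyl nitrile ylide.

One swap separates the two structures: the phenoxy member has a phenoxy group on C8 where the benzyl member has a benzyl group. The atom attached to C8 is an oxygen in the phenoxy member and a methylene carbon in the benzyl member, and a phenyl ring hangs on that linking atom in each.

Left-hand side, for each member: an open chain, the nitrile ylide, with a formal plus on N2 and a formal minus on C9. Right-hand side: a five-membered ring with one nitrogen and no formal charges.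

Now the bonds, the same for both members. C5-C7 forms, and that new bond closes the ring. C5-N2 is triple on the left-hand side and double on the right. C8-C7 drops to a single bond. C9-C8 rises to a double bond. No bond is gone altogether.

The changed group sits directly on C8 on both sides, and C8 is itself an atom whose bonds change: it is one end of both C9-C8 and C8-C7. The new bond does not touch C8, but its end C7 is next to C8.

The reaction energies compared are electronic ones, for the gas phase; a reaction energy is, for both members, the difference between the reactant and the product, each at its lowest located minimum, left-hand side subtracted from right-hand side; which member has the lower, that is the more negative, reaction energy is said only for differences above 1.0 kcal/mol; reactants and products keep the structures optimised at B3LYP-D3(BJ)/def2-SVP, at whichever level their energy is computed.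

At B3LYP/def2-SVP the reaction energy of the phenoxy member is -38.0 kcal/mol and that of the benzyl member -41.8 kcal/mol; the two differ by 3.8 kcal/mol, with the benzyl member the lower.

The reaction energies at B3LYP-D3(BJ)/def2-SVP are -38.9 kcal/mol (the phenoxy member) and -41.0 kcal/mol (the benzyl member): a difference of 2.1 kcal/mol, and the benzyl member lies lower.

The difference, the benzyl member's reaction energy less the phenoxy member's, is what a formal exchange would cost or give: the benzyl member's reaction forwards together with the phenoxy member's backwards.

Putting B3LYP-D3(BJ)/def2-SVP in place of B3LYP/def2-SVP shifts the phenoxy member's reaction energy by -0.9 kcal/mol and the benzyl member's by +0.8 kcal/mol; that takes the difference from -3.8 kcal/mol to -2.1 kcal/mol: a change of 1.7 kcal/mol.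

The count for this class covers 112 pairs built from 98 reactions: a reaction energy shifts by 0.9 kcal/mol in the median, a difference by 0.5 kcal/mol (sizes only); eight in ten differences change by 1.0 kcal/mol at most; a lower member is named at B3LYP/def2-SVP in 85 pairs; at B3LYP-D3(BJ)/def2-SVP that member stays lower in 77, gives way in none, and the call is too close in 8; that count includes this pair.

Looking ahead to the next pair of this class, take the difference as it stands at B3LYP/def2-SVP and use that value at B3LYP-D3(BJ)/def2-SVP: eight pairs out of ten stay within 1.0 kcal/mol; the lower member stays the lower in 77 of 85 pairs that can be ranked; the 0.5 kcal/mol of a difference compares with 0.9 kcal/mol for a reaction energy on its own: larger, though not double; whether either level is right in itself, these counts do not say.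

The rule, applied to this pair, misses by 1.7 kcal/mol, outside the 1.0 kcal/mol allowed; at B3LYP/def2-SVP as at B3LYP-D3(BJ)/def2-SVP, the lower reaction energy belongs to the benzyl member.

How often such an estimate holds was counted on some computed cases of the class; for further cases it may hold less often.

On the same geometries the more reliable ωB97M-V/def2-TZVP gives reaction energies of -47.1 kcal/mol for the phenoxy member and -50.3 kcal/mol for the benzyl member.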